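What sits on and next to the reacting atoms can be read from the drawing: `C[N+:4]([CH-:6][C:3](C1CCCC1)=[CH2:9])=[CH2:1]>>C[N:4]1[CH:6]=[C:3](C2CCCC2)[CH2:9][CH2:1]1`.

The step drawn here, read from left to right, is a 1,5-electrocyclisation of a C-vinyl azomethine ylide.

Which groups stand where? N4 carries a methyl group and a formal positive charge, and it is double-bonded to C1, a methylene end. Its other neighbour, C6, carries one hydrogen and a formal negative charge. C6 is bonded to C3, which bears the cyclopentyl group and is double-bonded to C9, the other methylene end.

Which bonds change? C1-C9 forms, joining the two methylene ends. N4-C1 drops to a single bond, and C3-C9 drops to a single bond. C6-C3 rises to a double bond.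

What does the product look like? It is a five-membered ring made up of N4, C6, C3, C9 and C1, and it carries no formal charges.

Barriers are heights above the reactant at its lowest located minimum; no structure was relaxed in a solvent model: each such model acts on the gas-phase geometries as they are; the level is B3LYP-D3(BJ)/def2-SVP throughout, and the kind of energy is electronic.

For this step a barrier of 10.3 kcal/mol in a conductor-like polarizable continuum model of acetonitrile stands beside one of 9.8 kcal/mol in the SMD (solvation model based on density) continuum model of acetonitrile; the shift with the change of model is -0.5 kcal/mol.

Across the 169 steps counted in this class, a median shift of -0.5 kcal/mol is found, and a span of -0.6 kcal/mol to -0.3 kcal/mol for eight of ten; this step, itself counted, lies within that span.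

If a further step of this class is in question, the class's rule gives that step's barrier in the SMD model of acetonitrile as the one in the conductor-like model of acetonitrile less 0.5 kcal/mol, the margin being 0.2 kcal/mol, the farthest that the span runs from its median; that margin is on the change of model alone.

For the step at hand, 10.3 kcal/mol less 0.5 kcal/mol gives 9.8 kcal/mol, the very value computed in the SMD model of acetonitrile, to the tenth; the barrier in the conductor-like model of acetonitrile, left as it is, lies 0.5 kcal/mol from the value computed in the SMD model of acetonitrile.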